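The bonds to make stand in `COC(=O)[CH:8]=[N+:7]=[N-:2].C[C:1]#[C:6]c1ccco1>>COC(=O)[C@H:8]1[N:7]=[N:2][C:1](C)=[C:6]1c1ccco1`: C8-C6 forms and N2-C1 forms. I read off what each end carries. C8 holds the ester group and one hydrogen. C6 holds the furan ring, and C1 holds the methyl group. C8-N7 drops to a single bond. C6-C1 is a triple bond on the left and a double bond on the right. C8, N7, N2, C1 and C6 then make up a ring of five atoms in the product, so I have the connectivity settled.

The step drawn here, read from left to right, is a 1,3-dipolar cycloaddition of a diazo compound to an alkyne.

Now the calculation. There is one saddle point for this step. It and the minima on both sides were optimised at B3LYP-D3(BJ)/def2-SVP, and I call that the geometry's own level. At the saddle point the reacting atoms form a ring of five atoms. Every other level is a single point on those geometries. So I have three things to ask. What does each of the other levels do to the barrier? How high is the barrier at each level? What is the reaction energy at each level?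

Unless something else is named, an energy here is an electronic energy at B3LYP-D3(BJ)/def2-SVP in the gas phase and a barrier is counted from the separated molecules.

I take the shifts before anything else. I begin with the level whose basis set is the geometry's own. Set against B3LYP-D3(BJ)/def2-SVP, B3LYP/def2-SVP//B3LYP-D3(BJ)/def2-SVP raises the barrier, counted from the separated molecules, by 8.7 kcal/mol; both barriers are in electronic energy in the gas phase. Now a level that differs in both functional and basis set. Set against B3LYP-D3(BJ)/def2-SVP, M06-2X/6-31G(d)//B3LYP-D3(BJ)/def2-SVP raises the barrier, counted from the separated molecules, by 2.6 kcal/mol; both barriers are in electronic energy in the gas phase. Three levels remain, and all three share one basis set. I go through them one at a time. Set against B3LYP-D3(BJ)/def2-SVP, PBE0-D3(BJ)/def2-TZVP//B3LYP-D3(BJ)/def2-SVP raises the barrier, counted from the separated molecules, by 2.7 kcal/mol; both barriers are in electronic energy in the gas phase. On to the next name. Set against B3LYP-D3(BJ)/def2-SVP, ωB97M-V/def2-TZVP//B3LYP-D3(BJ)/def2-SVP raises the barrier, counted from the separated molecules, by 4.2 kcal/mol; both barriers are in electronic energy in the gas phase. And the last of the three. Set against B3LYP-D3(BJ)/def2-SVP, ωB97X-D/def2-TZVP//B3LYP-D3(BJ)/def2-SVP raises the barrier, counted from the separated molecules, by 7.6 kcal/mol; both barriers are in electronic energy in the gas phase.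

Now the barriers themselves, in the same order, with the geometry's own level at the head. The barrier in electronic energy above the separated molecules in the gas phase, always with the saddle point and the minima on both sides as optimised at B3LYP-D3(BJ)/def2-SVP, comes to 15.6 kcal/mol at B3LYP-D3(BJ)/def2-SVP, 24.3 kcal/mol at B3LYP/def2-SVP, 18.2 kcal/mol at M06-2X/6-31G(d), 18.3 kcal/mol at PBE0-D3(BJ)/def2-TZVP, 19.8 kcal/mol at ωB97M-V/def2-TZVP and 23.2 kcal/mol at ωB97X-D/def2-TZVP.

One question is left, the energy between the two sides of the step. I keep the same order once more and write each entry down in turn. I open with a reaction energy that comes to -48.2 kcal/mol in electronic energy between the separate, relaxed molecules of the two sides at B3LYP-D3(BJ)/def2-SVP in the gas phase. Beside it I set a reaction energy that comes to -39.5 kcal/mol in electronic energy between the separate, relaxed molecules of the two sides at B3LYP/def2-SVP//B3LYP-D3(BJ)/def2-SVP in the gas phase. Next comes a reaction energy that comes to -52.2 kcal/mol in electronic energy between the separate, relaxed molecules of the two sides at M06-2X/6-31G(d)//B3LYP-D3(BJ)/def2-SVP in the gas phase. Then I note a reaction energy that comes to -52.1 kcal/mol in electronic energy between the separate, relaxed molecules of the two sides at PBE0-D3(BJ)/def2-TZVP//B3LYP-D3(BJ)/def2-SVP in the gas phase. After that I have a reaction energy that comes to -50.2 kcal/mol in electronic energy between the separate, relaxed molecules of the two sides at ωB97M-V/def2-TZVP//B3LYP-D3(BJ)/def2-SVP in the gas phase. I close on a reaction energy that comes to -48.0 kcal/mol in electronic energy between the separate, relaxed molecules of the two sides at ωB97X-D/def2-TZVP//B3LYP-D3(BJ)/def2-SVP in the gas phase.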